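`COC[C:2]1=[CH:1]CCC1.C[C:10](=[O:6])[O:5][OH:9]>>COC[C@:2]12CCC[C@H:1]1[O:9]2.C[C:10]([OH:6])=[O:5]`

`FC(F)(F)[C:2]1=[CH:1]CCC1.C[C:10](=[O:6])[O:5][OH:9]>>FC(F)(F)[C@:2]12CCC[C@H:1]1[O:9]2.C[C:10]([OH:6])=[O:5]`

The two reactions drawn here belong to one class: read from left to right, each is an epoxidation of an alkene by a peracid (the Prilezhaev reaction).

A single group separates the two structures: C2 of the alkene bears a methoxymethyl group in the methoxymethyl member and a trifluoromethyl group in the trifluoromethyl member. In each member the alkene is a substituted cyclopentene. Its ring holds five carbon atoms. The double bond joins C2 to C1, which carries one hydrogen. The partner in both reactions is peracetic acid: the carbonyl carbon C10 holds the double-bonded O6 and also O5, which is bound to O9, and O9 carries H9. The same bonds change in both members. C2-O9 and C1-O9 form, O9-O5 and O9-H9 break, and H9-O6 forms. C2-C1 drops to a single bond, C10-O6 drops to a single bond, and O5-C10 rises to a double bond. The varied group therefore sits directly on a reacting atom, C2, which gains a bond to O9, and next to C1, the other alkene carbon that gains one. One product is an epoxide in which O9 bridges C1 and C2, with the varied group still on C2. Its oxygen-containing ring has three members. The other product is acetic acid, with O5 as the carbonyl oxygen on C10 and the former H9 on O6.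

The geometries come from B3LYP-D3(BJ)/def2-SVP for both kinds of energy, the harmonic frequencies from the same level; gaps of 1.0 kcal/mol or less are left uncalled; the zero of both barriers is the separated molecules; the numbers compared are barriers at B3LYP-D3(BJ)/def2-SVP in the gas phase; 298.15 K and 1 atm, ideal gas, are the conditions of the free energies; two freely moving molecules have become one body at the saddle point, which trades translation and rotation for vibration, and the free energy counts this trade where the electronic energy does not.

In electronic energy the barrier is 6.3 kcal/mol for the methoxymethyl member and 12.4 kcal/mol for the trifluoromethyl member, a gap of 6.1 kcal/mol with the methoxymethyl member as the lower.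

In free energy the calculation gives 16.9 kcal/mol for the methoxymethyl member and 22.4 kcal/mol for the trifluoromethyl member, a gap of 5.5 kcal/mol with the methoxymethyl member as the lower.

The change from electronic energy to free energy moves the methoxymethyl member's barrier by +10.6 kcal/mol and the trifluoromethyl member's by +10.0 kcal/mol: the gap (the trifluoromethyl member's barrier less the methoxymethyl member's) goes from +6.1 kcal/mol to +5.5 kcal/mol and so moves by 0.6 kcal/mol.

Among 551 counted pairs that 404 reactions of the class form, a single barrier moves by a median of 10.9 kcal/mol, the gap of a pair by a median of 0.3 kcal/mol, signs left aside; eight of ten gaps stay within 0.8 kcal/mol; where the gap is called in electronic energy, in 390 pairs, the order holds in free energy in 361, turns in none and is too close to call in 29; this pair is among those counted.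

If a further pair of this class is in question, the gap in electronic energy carries over to free energy as it is, within 0.8 kcal/mol in eight cases of ten; a barrier by itself moves by 10.9 kcal/mol in the median, at least twice as far as a gap (0.3 kcal/mol); how true the harmonic treatment is lies outside these numbers.

Worked on this pair: a move of 0.6 kcal/mol, within the allowance of 0.8 kcal/mol; the pair's order holds: the methoxymethyl member has the lower barrier in electronic energy and in free energy.

How often such an estimate holds was counted on some computed cases of the class; for further cases it may hold less often.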